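Take this step, `C[S@:6](=[O:5])[CH2:8][CH2:2]c1cccc(Cl)c1>>C[S:6][OH:5].Clc1cccc([CH:2]=[CH2:8])c1`, and ask what has to happen to the named atoms. H2-O5 forms, H2-C2 breaks, C8-S6 breaks and O5-S6 drops to a single bond. Where does H2 start? On C2, the carbon that carries the chlorophenyl ring. Where does it finish? On O5, the oxygen bonded to S6, and that gives you the small product `C[S:6][OH:5]`, with a methyl group on S6 and the former H2 on O5. Now look at the two carbons that remain: C2-C8 rises to a double bond. You find that bond in the second product, `C=Cc1cccc(Cl)c1`.

As drawn, from left to right, this step is a sulfoxide syn elimination.

How high is the barrier to all this? You need a level of theory before you can answer. The saddle point and the minima on both sides were optimised at B3LYP-D3(BJ)/def2-SVP in the gas phase. Two further levels, B3LYP-D3(BJ)/6-31G(d) and B3LYP-D3(BJ)/def2-TZVP, are single points on those geometries. Keep one convention in mind from here on: the level is B3LYP-D3(BJ)/def2-SVP in the gas phase and the energies are given in electronic energy, unless something else is named; a barrier is counted from the reactant at its lowest located minimum.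

What does each of the two further levels do to the barrier, and by how much? Take them in the order just named. Set against B3LYP-D3(BJ)/def2-SVP, B3LYP-D3(BJ)/6-31G(d)//B3LYP-D3(BJ)/def2-SVP raises the barrier, counted from the reactant at its lowest located minimum, by 4.7 kcal/mol, both in electronic energy in the gas phase. And the other single point? Set against B3LYP-D3(BJ)/def2-SVP, B3LYP-D3(BJ)/def2-TZVP//B3LYP-D3(BJ)/def2-SVP raises the barrier, counted from the reactant at its lowest located minimum, by 6.0 kcal/mol, both in electronic energy in the gas phase.

So what are the barriers themselves? On the geometries optimised at B3LYP-D3(BJ)/def2-SVP, the saddle point's and those of the minima on both sides, the barrier in electronic energy above the reactant at its lowest located minimum in the gas phase comes to 23.5 kcal/mol at B3LYP-D3(BJ)/def2-SVP, 28.2 kcal/mol at B3LYP-D3(BJ)/6-31G(d) and 29.5 kcal/mol at B3LYP-D3(BJ)/def2-TZVP.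

One question is still open: what energy separates `C[S@](=O)CCc1cccc(Cl)c1` from its two products? For the two sides of this step, the calculation puts a reaction energy of 11.0 kcal/mol in electronic energy between the separate, relaxed molecules of the two sides at B3LYP-D3(BJ)/def2-SVP in the gas phase. Next, in the same order as before, comes a reaction energy of 15.8 kcal/mol in electronic energy between the separate, relaxed molecules of the two sides at B3LYP-D3(BJ)/6-31G(d)//B3LYP-D3(BJ)/def2-SVP in the gas phase. The remaining single point brings you a reaction energy of 16.5 kcal/mol in electronic energy between the separate, relaxed molecules of the two sides at B3LYP-D3(BJ)/def2-TZVP//B3LYP-D3(BJ)/def2-SVP in the gas phase.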